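How can one saddle point carry several barriers, and which number belongs to this step?

Let us begin patiently with the drawing: `Br[c:4]1o[cH:8][cH:6][cH:1]1.CS(=O)(=O)[C:9]#[C:2]c1ccccc1>>CS(=O)(=O)[C:9]1=[C:2](c2ccccc2)[C@@:4]2(Br)O[C@@H:8]1[CH:6]=[CH:1]2`. In `Br[c:4]1[cH:1][cH:6][cH:8]o1`, C4 carries the bromine and sits beside the ring oxygen. C8, on the other side of that oxygen, carries hydrogen, and C1 and C6 are the ring carbons between them. In `CS(=O)(=O)[C:9]#[C:2]c1ccccc1`, C9 of the triple bond carries the methylsulfonyl group and C2 carries the phenyl ring. Two bonds form, C4-C2 and C8-C9, and the ring oxygen ends up as a bridge between C4 and C8 in `CS(=O)(=O)[C:9]1=[C:2](c2ccccc2)[C@:4]2(Br)[CH:1]=[CH:6][C@H:8]1O2`. C4-C1 and C6-C8 each drop to a single bond, C1-C6 rises to a double bond, and C2-C9 goes from a triple bond to a double bond.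

The step drawn here, read from left to right, is a Diels-Alder reaction with an alkyne as the dienophile.

A second start with the sulfonyl group turned by a quarter turn about its bond to the alkyne carbon fell back into the same saddle point (b3lyp-d3bj with def2-svp), so no second one was found, and only this one turn was tried.

From the structures alone, one would expect the sulfonyl group to pull electron density out of the triple bond and make the alkyne a good partner. The forecaster reasoned that the bromine should mildly deactivate the diene, and that the furan ring should pay for giving up its stabilization. It thought the barrier should still stay well below that of an unactivated alkyne with furan. The forecaster reasoned that trading a triple bond and two double bonds for two new sigma bonds and a ring double bond should pay well, and that the lost furan stabilization and phenyl conjugation should eat into that gain. It expected the step to stay clearly downhill.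

Now we need a convention: unless the sentence names something else, read every energy as electronic energy at ωB97M-V/def2-TZVP on geometries from B3LYP-D3(BJ)/def2-SVP in the gas phase and every barrier as measured from the separated molecules. On that footing the calculation gives a 16.3 kcal/mol barrier at ωB97M-V/def2-TZVP//B3LYP-D3(BJ)/def2-SVP in the gas phase, in electronic energy, above the separated molecules. On the height of this number, the blind forecast of 19.0 kcal/mol for the barrier in electronic energy above the separated molecules at ωB97M-V/def2-TZVP//B3LYP-D3(BJ)/def2-SVP in the gas phase came out 2.7 kcal/mol too high.

Next comes the starting point of the count. The two partners can also be counted from the complex they form at the reactant end of the path. From there the same saddle point carries a 24.2 kcal/mol barrier at ωB97M-V/def2-TZVP//B3LYP-D3(BJ)/def2-SVP in the gas phase, in electronic energy, above the complex of the two partners. Now look at the distance between the two zeros on the geometries' own method.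

Counted from the complex of the two partners the barrier in electronic energy at B3LYP-D3(BJ)/def2-SVP in the gas phase is 12.1 kcal/mol higher than counted from the separated molecules. The depth of the complex is no sharp number here: in a double-zeta basis close partners borrow each other's basis functions, and that lowers both the complex and the transition state by a few kcal/mol against the separated molecules.

The next thing to vary is the method. The structures stay exactly as they were, and only the energy evaluation changes.

Keeping the structures of the saddle point and of the minima on both sides as B3LYP-D3(BJ)/def2-SVP gave them, the barrier in electronic energy above the separated molecules in the gas phase is 7.5 kcal/mol at B3LYP-D3(BJ)/def2-SVP, 16.9 kcal/mol at M06-2X/def2-TZVP, 9.9 kcal/mol at PBE0-D3(BJ)/def2-TZVP, 18.3 kcal/mol at ωB97X-D/def2-TZVP and 16.3 kcal/mol at ωB97M-V/def2-TZVP. Taking the methods one at a time, with B3LYP-D3(BJ)/def2-SVP as the reference, M06-2X/def2-TZVP//B3LYP-D3(BJ)/def2-SVP gives a barrier, counted from the separated molecules, that is 9.4 kcal/mol higher, in electronic energy in the gas phase. For the second method, with B3LYP-D3(BJ)/def2-SVP as the reference, PBE0-D3(BJ)/def2-TZVP//B3LYP-D3(BJ)/def2-SVP gives a barrier, counted from the separated molecules, that is 2.4 kcal/mol higher, in electronic energy in the gas phase. For the third, with B3LYP-D3(BJ)/def2-SVP as the reference, ωB97X-D/def2-TZVP//B3LYP-D3(BJ)/def2-SVP gives a barrier, counted from the separated molecules, that is 10.8 kcal/mol higher, in electronic energy in the gas phase.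

Solvent models come last, two for each of two solvents. At B3LYP-D3(BJ)/def2-SVP, in electronic energy, a conductor-like polarizable continuum model of acetonitrile in place of the gas phase raises the barrier, counted from the separated molecules, by 2.0 kcal/mol; at B3LYP-D3(BJ)/def2-SVP, in electronic energy, the SMD (solvation model based on density) continuum model of acetonitrile in place of the gas phase raises the barrier, counted from the separated molecules, by 1.6 kcal/mol. Turning to the other solvent, at B3LYP-D3(BJ)/def2-SVP, in electronic energy, a conductor-like polarizable continuum model of toluene in place of the gas phase raises the barrier, counted from the separated molecules, by 1.1 kcal/mol; at B3LYP-D3(BJ)/def2-SVP, in electronic energy, the SMD (solvation model based on density) continuum model of toluene in place of the gas phase raises the barrier, counted from the separated molecules, by 1.2 kcal/mol.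

Last, where does the step lead? The path ends with a -15.6 kcal/mol reaction energy at ωB97M-V/def2-TZVP//B3LYP-D3(BJ)/def2-SVP in the gas phase, in electronic energy, between the minima at the two ends of the path. The minima also give a -12.1 kcal/mol reaction energy at B3LYP-D3(BJ)/def2-SVP in the gas phase, in electronic energy, between the minima at the two ends of the path. The molecules give a -23.4 kcal/mol reaction energy at ωB97M-V/def2-TZVP//B3LYP-D3(BJ)/def2-SVP in the gas phase, in electronic energy, between the separate, relaxed molecules of the two sides. The blind forecast of -23.0 kcal/mol for the reaction energy in electronic energy between the separate, relaxed molecules of the two sides at ωB97M-V/def2-TZVP//B3LYP-D3(BJ)/def2-SVP in the gas phase came out 0.4 kcal/mol too high, which counts as a hit.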